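Start with what sits on the reacting atoms, and keep the drawing in view: `N#C/[CH:7]=[CH:8]/[CH2:5][B:4](Cl)Cl>>N#C[C@H:7]([CH:8]=[CH2:5])[B:4](Cl)Cl`.

As drawn, from left to right, this step is a 1,3-borotropic shift of an allylboron compound.

What do you have on the left? A chain of three carbons, C5, C8 and C7, with boron at one end and a cyano group at the other. C7 carries the cyano group and one hydrogen. C8 carries one hydrogen and has its two carbon neighbours. C5 is a methylene end, and it is joined to B4. B4 bears two chlorine atoms and has C5 as its one carbon partner. The double bond lies between C7 and C8, and the drawing puts the cyano group and C5 trans across it.

Which atoms react? Four of them: B4, C5, C8 and C7. The chlorines, the cyano group and the hydrogens stay on the atoms that bear them.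

Now the changes, bond by bond. How many bonds are made and broken outright? One of each. B4-C5 breaks. B4-C7 forms. Boron thus stands at the opposite end of the same three-carbon chain. And the double bond? C8-C7 drops to a single bond, and C5-C8 rises to a double bond. Count the atoms on both sides and you find the same ones: the two structures are isomers.

What is new in the product? It has a terminal double bond between C8 and C5. C7 now bears four different groups: hydrogen, the cyano group, boron with its chlorines, and C8. The drawing gives C7 a defined configuration, a stereocentre that the left-hand structure lacks.

In this class one molecule passes through the saddle point; level, geometries and harmonic frequencies: B3LYP-D3(BJ)/def2-SVP; an ideal gas, 298.15 K, 1 atm; barriers count from the reactant at its lowest located minimum.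

A Gibbs free energy of activation adds to the electronic barrier the changes in zero-point energy, thermal enthalpy and, times minus the temperature, entropy.

A correction of +1.8 kcal/mol leads from 29.0 kcal/mol in electronic energy to 30.8 kcal/mol in free energy.

The entropy term alone comes to +2.6 kcal/mol: a single molecule keeps its translation and nearly all its rotation on the way to the saddle point.

In the 131 reactions counted for this class the median correction is +2.8 kcal/mol, four in five from +1.4 kcal/mol to +4.1 kcal/mol; here it lies inside that range.

Among these reactions a correction of +2.8 kcal/mol brought the electronic barrier to the one in free energy, within a margin of 1.4 kcal/mol, in at least four cases in five.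

Here: 29.0 kcal/mol plus 2.8 kcal/mol makes 31.8 kcal/mol, against 30.8 kcal/mol computed: 1.0 kcal/mol apart, inside the margin.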